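`O[CH3:4].CC(C)(O)[CH:1]=O`

Let us start with what sits on the board. C1 is an aldehyde carbon: it carries the carbonyl oxygen and H1, and its other neighbour is a carbon bearing two methyl groups and a hydroxyl group. C4 is the carbon of the small partner: it carries a hydroxyl group, two hydrogens that stay where they are, and H4. So each reacting carbon has an oxygen on it, and each gives up one hydrogen. We write the reaction out in full: `O[CH3:4].CC(C)(O)[CH:1]=O>>CC(C)(O)[C:1](=O)[CH2:4]O.[H][H]`.

Now we read the changes off the two sides. Two bonds break, C1-H1 and C4-H4, and two bonds form, C1-C4 and H1-H4. The four bonds link C1, H1, H4 and C4 in a ring of four atoms at the transition state.

Before any number goes up, let us hear how a forecaster would argue from these structures alone. The forecaster reasoned that nothing on either partner would do the heavy lifting. It thought that the hydroxyl groups would be poorly placed to shuttle a proton. It argued that the transition state would pay for two carbon-hydrogen bonds at once. It expected only a nascent hydrogen-hydrogen bond and a partly formed carbon-carbon bond in return. From that cost the forecaster inferred a figure for the barrier.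

The sequence came next. The forecaster reasoned that C1-H1 should be the weaker and more polarizable of the two bonds that break. It thought that the carbonyl at C1 should stabilize the character developing there. It expected C1-H1 to stretch first and C4-H4 to follow. The forecaster argued that the H1-H4 bond would have to be nearly made before the C1-C4 bond gained much strength. It concluded that the transition state would sit late. It pictured a path in two stages: the two hydrogens would first loosen into a hydrogen molecule, and the two carbon fragments would then collapse into the C1-C4 bond.

Now we go to the calculation, and two conventions go in the corner of the board. Energies are given in electronic energy at B3LYP-D3(BJ)/def2-SVP in the gas phase, unless something else is named, and a barrier is counted from the complex of the two partners. The bond orders are of Wiberg's kind, in the IAO basis.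

We walk the path from the reactant end. At our stop on the climb there are four distances to look at, with a bond order beside each. 24% into the stretch of the path in which the bonds change, the electronic energy at B3LYP-D3(BJ)/def2-SVP in the gas phase stands at 44.6 kcal/mol above the complex of the two partners; H1-H4 is 1.55 Å long (bond order 0.01), C1-C4 is 2.14 Å long (0.14), C1-H1 is 1.13 Å long (0.85), C4-H4 is 1.10 Å long (0.74).

Where on this path is the top of the climb? The transition state lies at 59% of the stretch of the path in which the bonds change. We stop there and write the same four distances and bond orders under the ones we already have, so that the two columns can be compared by eye. 59% into the stretch of the path in which the bonds change, the electronic energy at B3LYP-D3(BJ)/def2-SVP in the gas phase stands at 81.2 kcal/mol above the complex of the two partners; H1-H4 is 1.04 Å long (bond order 0.25), C1-C4 is 1.86 Å long (0.53), C1-H1 is 1.33 Å long (0.48), C4-H4 is 1.53 Å long (0.18). The point at 59% of that stretch is not the path's end: its energy stands 73.6 kcal/mol above the minimum at the product end of the path. Overall the step has a reaction energy of 7.6 kcal/mol in electronic energy between the minima at the two ends of the path at B3LYP-D3(BJ)/def2-SVP in the gas phase.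

How high is the saddle point, then? The calculation finds a barrier in electronic energy above the complex of the two partners at B3LYP-D3(BJ)/def2-SVP in the gas phase that comes to 81.2 kcal/mol. Beside it we write a barrier in electronic energy above the complex of the two partners at ωB97M-V/def2-TZVP//B3LYP-D3(BJ)/def2-SVP in the gas phase that comes to 82.3 kcal/mol. For the height of the climb, the blind forecast of 92.0 kcal/mol for the barrier in electronic energy above the complex of the two partners at B3LYP-D3(BJ)/def2-SVP in the gas phase was 10.8 kcal/mol too high.

How far has each bond come at the saddle point? At the transition state, C4-H4 is further along than C1-H1, and at the transition state, C1-C4 is less advanced than C4-H4. C1-H1 is further along than H1-H4 at the transition state. Turning to the place of the saddle point on the path, the blind forecast that the transition state would be late does not hold: judged by how far the bond changes have come, the transition state is central.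

Let us tick off, bond by bond, where each change reaches its middle. C4-H4 is half changed at 47% of the stretch of the path in which the bonds change, and C1-C4 is half changed at 57% of that stretch. C1-H1 is half changed at 61% of that stretch, and H1-H4 is half changed at 68% of that stretch. The forecast that H1-H4 would be nearly made before C1-C4 gained much strength does not hold.

Do the four changes come in one sweep or in separate bursts? The blind forecast that the path would run in two stages does not hold: along the path the bonds change in one stage. That leaves the sequence of the two breaking bonds: the forecast that C1-H1 would change before C4-H4 along the path has the numbers leaning against it: they put C4-H4 ahead, though not by enough on every measure for a firm call.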